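`CC(C)[C:4](C)=[C:5]=O.CC(C)[CH:1]=[O:7]`

Note to self: read this one off the drawings. C4 of the ketene `CC(C)[C:4](C)=[C:5]=O` carries a methyl group and an isopropyl group, and C1 of the aldehyde `CC(C)[CH:1]=[O:7]` carries an isopropyl group and one hydrogen. The drawn product is `CC(C)[C@@:4]1(C)[C:5](=O)[O:7][C@@H:1]1C(C)C`. As drawn, from left to right, this step is a [2+2] cycloaddition of a ketene with a carbonyl compound to a beta-lactone.

Start with the reactant side. In the ketene, C4 is double-bonded to C5, and C5 is double-bonded to an oxygen that carries no label. C5 has these two double bonds and no substituent. C4 bears no hydrogen. In the aldehyde, C1 is double-bonded to O7, and O7 is a terminal oxygen. Each isopropyl group is attached through its central carbon, which bears two methyl groups.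

Now the bonds. Two bonds form, both between the two molecules. C4-C1 is a new carbon-carbon bond, joining the substituted end of the ketene to the aldehyde carbon. C5-O7 is a new carbon-oxygen bond, joining the central carbon of the ketene to the aldehyde oxygen. C4-C5 drops to a single bond. C1-O7 drops to a single bond. No bond breaks outright in the drawing: a single bond remains between the atoms of each old double bond. The unlabelled oxygen stays double-bonded to C5, and the bonds to the methyl and isopropyl groups stay as they are.

What is new in the product is a four-membered ring of C4, C5, O7 and C1, a cyclic ester with C5 as its carbonyl carbon. C4 now bears four carbon neighbours, and C1 bears O7, C4, an isopropyl group and its hydrogen; each of the two is drawn as a stereocentre with a defined configuration.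

Counted from the separated molecules; in this class two molecules meet at the saddle point; all at B3LYP-D3(BJ)/def2-SVP, geometries and harmonic frequencies too, as ideal gases at 298.15 K and 1 atm each. From electronic to Gibbs free energy a barrier adds three changes: zero-point energy, thermal enthalpy, and entropy times minus the temperature. The barrier goes from 21.4 kcal/mol in electronic energy to 36.5 kcal/mol in free energy: by +15.1 kcal/mol. Two molecules become one unit at the saddle point, so free motion turns into vibration: the entropy term alone comes to +14.4 kcal/mol. Over 380 counted reactions of the class: a median of +14.2 kcal/mol, +13.6 kcal/mol to +15.1 kcal/mol for four in five; here it lies at the upper end of that range. Adding 14.2 kcal/mol to the electronic barrier of each of these reactions gave the one in free energy to within 0.9 kcal/mol in at least four cases in five: the margin to keep. Here: 35.6 kcal/mol by the sum, 36.5 kcal/mol by the calculation: 0.9 kcal/mol apart, inside the margin.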